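`[CuH:4]<-1(<-[CH:1](Cc2cc(c(cc2)OCc2nnn(Cc3ccc(cc3)Cl)c2)OC)=[CH2:2]1)(<-[P](C)(C)C)<-[P](C)(C)C`

A: The organic partner is a terminal alkene, C1-C2, held side-on by Cu4. C1 carries a methylene link to a six-membered aromatic ring, and that ring bears a methoxy group and an ether arm ending in a chlorinated aromatic ring.

B: Let me see the whole step.

A: Here it is: `[CuH:4]<-1(<-[CH:1](Cc2cc(c(cc2)OCc2nnn(Cc3ccc(cc3)Cl)c2)OC)=[CH2:2]1)(<-[P](C)(C)C)<-[P](C)(C)C>>[Cu:4](<-[P](C)(C)C)([CH2:2][CH2:1]Cc1ccc(OCc2cn(nn2)Cc2ccc(Cl)cc2)c(OC)c1)<-[P](C)(C)C`

B: How do I read the marks around the metal?

A: An arrow marks a ligand atom that lends electrons to the metal, and neighbouring carbons with arrows are held side-on as one unit.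

B: And what else sits on Cu4?

A: At the start Cu4 carries two trimethylphosphine ligands. The hydrogen H4 is bonded to Cu4 too, and the alkene completes the set.

B: What kind of step is this?

A: What happens here is the shift of a hydride from copper to the inner carbon of a bound alkene.

B: Which atoms take part?

A: By the drawing, C1-H4 forms, and Cu4-H4 and Cu4-C1 break. Cu4-C2 appears in the end form, where C2 is a methylene carbon on copper and C1 carries the aromatic side chain. Both phosphine ligands stay on Cu4, and the ether arm and its rings stay as drawn.

B: The drawing leaves some questions open. Which way does the alkene add?

A: The direction of addition was fixed by the drawing and not found by the calculation, and the direction that puts Cu4 on C1 is not part of this account.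

B: Could another part of the molecule meet the hydride earlier?

A: Whether the hydride would take another group of the molecule first was not examined.

B: Which spin state applies?

A: All three points were calculated as singlets.

B: Where do the numbers come from?

A: Structures and energies are those of OrbMol v2, which is a neural network potential; it was trained to reproduce ωB97M-V/def2-TZVPD, and a small network, taught at that level on copper hydride insertions that leave copper on the inner carbon and on like steps at other metals, but on none that leave copper on the end carbon, corrected both geometries and energies.

B: Was the whole cycle treated?

A: Just this one step of the cycle was computed.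

B: Then take me through the shape, starting with the bonds at copper.

A: Cu4-H4 runs from 1.60 Å before the step to 1.62 Å at the transition state. Before the step Cu4-C1 is 2.25 Å, at the transition state 2.14 Å. C1-H4 stands at 1.65 Å in the transition structure. C1-C2 passes from 1.35 Å before the step to 1.42 Å at the saddle point.

B: And after the step?

A: Bond lengths at the end are left out, as too few were checked.

B: Now the energies. What is the reference?

A: Barriers are counted from the starting form, in gas-phase electronic energy. The path opens with a climb of 9.9 kcal/mol to the saddle point. The barrier is that of a single initial conformer.

B: Where does it finish?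

A: The step ends 11.4 kcal/mol below its start. That leaves 21.3 kcal/mol for the reverse step.

B: What do those energies include?

A: Zero-point energy is not part of the electronic energies, and a hydrogen moves in this step.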